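We start at the board with the bonds of this step: `C[C@H](c1ccccc1)n1cncc1[C:3](C)=[O:2].[IrH+:5]<-1<-2<-3<-4<-5(<-[c]6(C)[c-]4([c]3([c]1(C)[c]62C)C)C)[N:6](S(=O)(=O)C)CC[NH2:1]5>>C[C@H](c1ccccc1)n1cncc1[C@H:3](C)[OH:2].[Ir+:5]1<-2<-3<-4<-5(<-[c]6([c]2([c-]3(C)[c]5(C)[c]64C)C)C)[N:6](CC[NH:1]1)S(C)(=O)=O`. By the drawing, C3-H5 and O2-H1 form while Ir5-H5 and N1-H1 break. The origin of both geometries and energies is OrbMol v2, which is a neural network potential. Arrows mark atoms through which ligands lend electrons to the metal, and arrows from neighbouring carbons stand together for one side-on hold. Now we read the metal. The ligands on Ir5 at the start include pentamethylcyclopentadienyl and a mesylated ethylenediamine. Ir5 also carries H5, and N1 carries H1. N6 bears the mesyl group, and Ir5, N6, the ethylene bridge and N1 close a chelate ring. The step is a transfer of two hydrogens, one from iridium and one from nitrogen, to a carbonyl group. That carbonyl group is an acetyl group, with C3 bonded to O2 and to a methyl group. It sits on an imidazole ring, whose nitrogen bears a phenylethyl group with a defined stereocentre. The two molecules make up a single complex at the start and at the end, and the whole is neutral, as the charges drawn on the metal and on its ring cancel.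

The drawing leaves us some questions. Where is H5 when H1 leaves N1? What becomes of O2-C3 along the way? Does the chelate ring respond at Ir5? How does each hydrogen line up between its partners?

We take the departing hydrogens first. Ir5-H5 is 1.59 Å before the step and 1.97 Å at the transition state, and N1-H1 is 1.02 Å before the step and 1.16 Å at the transition state. The hydride still bridges metal and carbon at the transition state, nearer to carbon, while the proton is on the move. We turn to their new bonds. C3-H5 is 1.23 Å in the transition state and 1.10 Å after the step, and O2-H1 is 0.98 Å after the step. No length is given for O2-H1 at the saddle, where the method is less sure. The angle Ir5-H5-C3 is 148° in the transition state, and the angle N1-H1-O2 is 164° in the transition state. Now we follow the heavy atoms. At the transition state O2-C3 comes to 1.33 Å; it is 1.22 Å before the step and 1.42 Å after the step. Ir5-N1 runs from 2.15 Å through 2.10 Å in the transition state to 1.99 Å, and at the saddle point Ir5-N6 reads 2.10 Å; it is 2.15 Å before the step and 2.01 Å after the step.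

We move to the energies. OrbMol v2 imitates ωB97M-V/def2-TZVPD, and a small network taught at this level on similar steps corrected its electronic energies. The electronic energies contain no zero-point energy, while a hydrogen moves in this step. Barriers count from the first minimum, in gas-phase electronic energy. We write a 25.6 kcal/mol barrier on the board. One conformer and arrangement of the partners was followed, and a lower one may exist. Counted from the start, the final form is 8.9 kcal/mol higher. We note a return barrier of 16.7 kcal/mol beside it. This is a single step of the cycle, from a complex treated as already formed.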